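The bonds to account for in `CC[C:6](=[O:7])/[C:1](OC(C)=O)=[C:2](/C)[O:9][SiH3:8]>>CC/[C:6]([O:7][SiH3:8])=[C:1](\OC(C)=O)[C:2](C)=[O:9]` are O7-Si8, which forms, and O9-Si8, which breaks. The step drawn here, read from left to right, is a 1,5-shift of a silyl group between the two oxygens of a silyl enol ether of a 1,3-dicarbonyl compound.

Note to self: walk through both structures atom by atom. Start with the reactant, `CC[C:6](=[O:7])/[C:1](OC(C)=O)=[C:2](/C)[O:9][SiH3:8]`. C6 is a ketone carbon: it carries an ethyl group, a double bond to O7 and a single bond to C1. C1 carries an acetoxy group, attached through its ester oxygen, and has a double bond to C2. C2 carries a methyl group and O9, and O9 is bonded to the silyl group, which is Si8 with its three hydrogens. Counting from O7 through C6, C1 and C2 to O9 gives five atoms, and Si8 moves between the two oxygens at the ends of that chain.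

Now the product, `CC/[C:6]([O:7][SiH3:8])=[C:1](\OC(C)=O)[C:2](C)=[O:9]`. Si8 is bonded to O7, with the same three hydrogens. C6 keeps its ethyl group and now has a double bond to C1. C1 keeps the acetoxy group. C2 keeps its methyl group and is now the ketone carbon, with a double bond to O9.

The skeleton has to reorganise along with the silicon. C6-C1 rises to a double bond, and C2-O9 rises to a double bond. O7-C6 drops to a single bond, and C1-C2 drops to a single bond. Four bonds of the chain therefore change order, on top of the two bonds to Si8. The bonds to the ethyl, methyl and acetoxy groups are absent from the list of changes.

What tells the two ends apart is the placing of those groups. In the reactant, the silylated oxygen is on the methyl-bearing carbon and the ketone oxygen is on the ethyl-bearing carbon. In the product, the silylated oxygen is on the ethyl-bearing carbon and the ketone oxygen is on the methyl-bearing carbon. The acetoxy group stays on C1, the carbon between them, in both structures.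

A bond's progress is the share made of its change in Wiberg bond order from end to end of the path; the energies, electronic, in the gas phase, at B3LYP-D3(BJ)/def2-SVP, count from the minimum at the reactant end of the path. 4.5 kcal/mol up to the saddle point, -1.0 kcal/mol from end to end of the path. At the saddle point O7-Si8 measures 1.90 Å (bond order 0.47) and O9-Si8 measures 1.90 Å (bond order 0.47). There the two forming and breaking bonds have come 49% of their way on the mean; in its class, 31 steps computed alike, the median is 50% and eight of ten lie between 49% and 50%: this step lies at the lower edge of that span, within a point of its end. Up to a reaction energy of +0.7 kcal/mol, their median, these steps make up the less uphill half, with saddle points at a median of 49%; the other half at 50%: within a point of each other: in this class the two halves do not part; this step is of the less uphill half. Beside two other classes computed alike, from the most downhill on, each with its median reaction energy and the median of how far the bonds have come at its saddle points: 342 steps of the kind an intramolecular Diels-Alder reaction: -36.4 kcal/mol, 35%; 60 steps of the kind a 1,3-dipolar cycloaddition of a diazo compound to an imine: -14.4 kcal/mol, 38%; this step's own class, 31 steps: +0.7 kcal/mol, 50%. Eight of ten or more of the steps of this step's class keep within one point of its median; allow for as much on a next step of the class.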